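A: The step is `COc1ccc(-[c:7]2[n:8][n:5][n:4](C)[n:6]2)cc1>>COc1ccc([C:7]#[N+:6][N-:4]C)cc1.[N:8]#[N:5]`. Two bonds have to break, C7-N8 and N4-N5, and both lie in the five-membered ring of the reactant. No bond forms between atoms that stand apart in that ring.

B: Which ring atoms are joined to which?

A: Going round from the carbon, C7 is bonded to N8, N8 to N5, N5 to N4, N4 to N6, and N6 back to C7. One carbon and four nitrogens make up the ring. The methyl group stands on N4, and the para-methoxyphenyl group stands on C7.

B: So the ring is cut in two places. What are the two fragments?

A: N8 and N5 are neighbours, so they leave as one unit, the dinitrogen molecule, with a triple bond between them. The other fragment is an open chain of C7, N6 and N4, with the aryl group at one end and the methyl group at the other.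

B: How is that chain drawn?

A: C7-N6 is a triple bond in the drawn product, N6 bears a formal plus charge and N4 a formal minus charge. N6 and N4 are still bonded to each other. The reactant as drawn bears no formal charge.

B: And the rest of the molecule?

A: No labelled atom lies in the methoxy group or in the benzene ring. Neither product holds the five-membered ring, and the benzene ring is the one ring left.

B: What does it cost to break C7-N8 and N4-N5 in this one step?

A: Energies are electronic, at B3LYP-D3(BJ)/def2-SVP; the barrier is counted from the minimum at the reactant end of the path; each number in a solvent rests on single points at the gas-phase geometries and is set against the gas phase; 0.5 kcal/mol or less counts as about the same.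

A: For this loss of dinitrogen from the ring, the calculation finds a barrier of 44.0 kcal/mol in the gas phase.

B: The methyl group is on N4 and the aryl group on C7 on both sides of the reaction.

A: With the conductor-like model, acetonitrile raises the barrier by 3.0 kcal/mol; toluene raises it by 1.7 kcal/mol.

B: N5 and N8 are bonded to each other on both sides of the reaction as well.

A: With SMD, acetonitrile raises the barrier by 4.1 kcal/mol; toluene raises it by 2.6 kcal/mol.

A: For acetonitrile SMD leaves the barrier 1.1 kcal/mol above the conductor-like model's, the larger of the two gaps between the models.

B: Charges are IAO charges.

A: The labelled atoms are the ring atoms C7, N8, N5, N4 and N6 as drawn, where C7-N8 and N4-N5 break, C7-N6 rises to a triple bond and N5-N8 rises to the triple bond of dinitrogen.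

B: The labelled atoms bear 0.47 e less charge, whatever its sign, at the transition state than at the reactant end of the path.

A: In every 100 steps computed alike whose labelled atoms bear over 0.10 e less charge, signs aside, at the transition state, acetonitrile in the conductor-like model lowers the barrier in 31, raises it in 33 and leaves it about the same in 36: this step belongs to the 33 with the higher barrier; in SMD acetonitrile raises this step's barrier.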